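The question is how the step `CO[C@H:6]1[C:8](=O)[CH:1]=[C:4]1C[Si](C)(C)C>>CO/[CH:6]=[C:4](\C[Si](C)(C)C)[CH:1]=[C:8]=O` runs from the reactant end to the product end, and how high its barrier is.

The reactant holds a four-membered carbon ring made of C6, C8, C1 and C4. C6 bears the methoxy group and one hydrogen, and its neighbours in the ring are C8 and C4. C8 bears the carbonyl oxygen and stands between C6 and C1. C1 bears one hydrogen and is joined to C4 by the ring double bond. C4 bears the trimethylsilylmethyl group and closes the ring back to C6. So the methoxy group sits on one end of the bond that breaks, the carbonyl oxygen sits on the other end, and the silicon-bearing branch stands on the ring carbon next to the methoxy-bearing one.

On the product side the ring is gone. C6 still carries the methoxy group, now on a double bond to C4, and C4 still bears the trimethylsilylmethyl group. C1 links C4 to C8, and C8 closes the chain with its oxygen as the ketene carbon. Setting the two sides against each other, C8-C6 breaks, C4-C6 rises to a double bond, C8-C1 rises to a double bond, and C1-C4 drops to a single bond.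

As drawn, from left to right, this step is an electrocyclic ring opening of a cyclobutenone to a vinylketene.

From the structures alone, the methoxy group on C6 would be the natural place to start. The forecaster reasoned that the oxygen lone pair would support the positive character developing at C6 as C8-C6 stretched. It reasoned that the methoxy group would rotate outward, and that this should bring the barrier down. It thought the trimethylsilylmethyl group on C4 would have a small effect. The forecaster reasoned that the breaking of C8-C6 would be the only real event and that it would run continuously with the twist of the ring. It expected one transition state on a path of one stage. The forecaster pictured the electrons reorganising at a moderate stretch of the breaking bond, with the geometry already changed a good deal. It judged that the transition state would be central.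

Now the calculation. Unless something else is named, an energy here is an electronic energy at B3LYP-D3(BJ)/def2-SVP in the gas phase, and a barrier is counted from the minimum at the reactant end of the path. By bond order is meant the Wiberg bond order in the IAO basis, by charge the IAO charge.

What does the breaking bond look like at a point on the climb? At 24% of the stretch of the path in which the bonds change the electronic energy at B3LYP-D3(BJ)/def2-SVP in the gas phase is 12.9 kcal/mol above the minimum at the reactant end of the path, with C8-C6 at 1.71 Å (bond order 0.79).

Where along the stretch does the transition state lie? The transition state comes at 61% of the stretch of the path in which the bonds change. The blind forecast that the transition state would be central holds: judged by how far the bond changes have come, the transition state is central.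

How high is the climb to it? The calculation finds a barrier in electronic energy above the minimum at the reactant end of the path at B3LYP-D3(BJ)/def2-SVP in the gas phase that comes to 22.8 kcal/mol. Beside it stands a barrier in electronic energy above the minimum at the reactant end of the path at ωB97M-V/def2-TZVP//B3LYP-D3(BJ)/def2-SVP in the gas phase that comes to 25.3 kcal/mol. The blind forecast of 27.0 kcal/mol for the barrier in electronic energy above the minimum at the reactant end of the path at B3LYP-D3(BJ)/def2-SVP in the gas phase was 4.2 kcal/mol too high.

On the shape of the path, the blind forecast that the path would run in one stage holds: along the path the bonds change in one stage.

The next place to look is the same bond at the top of the climb. At 61% of the stretch of the path in which the bonds change the electronic energy at B3LYP-D3(BJ)/def2-SVP in the gas phase is 22.8 kcal/mol above the minimum at the reactant end of the path, with C8-C6 at 2.09 Å (bond order 0.41).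

The point at 61% of that stretch is not the path's end: its energy stands 21.8 kcal/mol above the minimum at the product end of the path. The calculation gives a reaction energy of 1.0 kcal/mol in electronic energy between the minima at the two ends of the path at B3LYP-D3(BJ)/def2-SVP in the gas phase.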